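`O=[C:4]([N:8]=[N+:1]=[N-:7])[C:3]1(C2OCCO2)CCC1>>[N:7]#[N:1].O=[C:4]=[N:8][C:3]1(C2OCCO2)CCC1`

`O=[C:4]([N:8]=[N+:1]=[N-:7])[C:3]1(C2CCC2)CCC1>>[N:7]#[N:1].O=[C:4]=[N:8][C:3]1(C2CCC2)CCC1`

The two reactions shown share their class: either one, taken from left to right as drawn, is a Curtius rearrangement.

Same in the 1,3-dioxolan-2-yl member and the cyclobutyl member: the left-hand side is one molecule, a carbonyl azide on a quaternary carbon of a cyclobutane ring, and the right-hand side is two molecules, dinitrogen and an isocyanate. On the left-hand side, C3 carries the carbonyl carbon C4, and C4 carries the azide chain N8, N1, N7. On the right-hand side, N7 and N1 make up the dinitrogen, and the isocyanate has N8 on C3, with C4 and its oxygen at the end of the chain. The bond changes are the same for the two members: C3-N8 forms, C3-C4 breaks and N8-N1 breaks. C4-N8 rises to a double bond, and N1-N7 rises to a triple bond. The one group that differs is the substituent on C3. In the 1,3-dioxolan-2-yl member it is a five-membered ring with two oxygens, joined through the carbon between those oxygens. In the cyclobutyl member it is a four-membered all-carbon ring, joined through one of its carbons. On each side of each reaction this group is bonded directly to C3, an atom whose bonds change; on the left-hand side C4 is its neighbour across C3, on the right-hand side N8.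

A reaction energy is, for both members, the difference between the separate, relaxed molecules of the two sides, left-hand side subtracted from right-hand side; the level B3LYP-D3(BJ)/def2-SVP and electronic energy are common to the four reaction energies; the four numbers rest on the structures optimised in the gas phase; which member has the lower, that is the more negative, reaction energy is said only for differences above 1.0 kcal/mol.

The 1,3-dioxolan-2-yl member has a reaction energy of -48.7 kcal/mol in the gas phase, the cyclobutyl member one of -46.2 kcal/mol, so that the 1,3-dioxolan-2-yl member lies 2.5 kcal/mol lower.

Taken in a conductor-like polarizable continuum model of toluene, the reaction energy is -47.9 kcal/mol in the 1,3-dioxolan-2-yl member's case and -45.7 kcal/mol in the cyclobutyl member's, so that the 1,3-dioxolan-2-yl member lies 2.2 kcal/mol lower.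

The difference, the cyclobutyl member's reaction energy less the 1,3-dioxolan-2-yl member's, is what a formal exchange would cost or give: the cyclobutyl member's reaction forwards together with the 1,3-dioxolan-2-yl member's backwards.

On going from the gas phase to the conductor-like model of toluene the reaction energy of the 1,3-dioxolan-2-yl member shifts by +0.8 kcal/mol, the one of the cyclobutyl member by +0.5 kcal/mol; the difference was +2.5 kcal/mol and becomes +2.2 kcal/mol: a change of 0.3 kcal/mol.

For 297 pairs from 203 reactions of the class, the median sizes are 0.3 kcal/mol for the shift of a reaction energy and 0.2 kcal/mol for the change of a difference; in eight pairs out of ten the change stays at 0.5 kcal/mol or less; a lower member is named in the gas phase in 148 pairs; in the conductor-like model of toluene that member stays lower in 139, gives way in none, and the call is too close in 9; that count includes this pair.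

In the case of one more pair from this class, take the difference as it stands in the gas phase and use that value in the conductor-like model of toluene: eight pairs out of ten stay within 0.5 kcal/mol; in 139 of the 148 ranked pairs the lower member stays the same; the 0.2 kcal/mol of a difference compares with 0.3 kcal/mol for a reaction energy on its own: larger, though not double; what is measured is the change of medium, not the error of the continuum model.

In this pair the difference changes by 0.3 kcal/mol, within the rule's 0.5 kcal/mol; the ranking is the same both times: the 1,3-dioxolan-2-yl member lies lower in the gas phase and in the conductor-like model of toluene.

How often such an estimate holds was counted on some computed cases of the class; for further cases it may hold less often.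

The gas-phase reaction energies are better taken from ωB97M-V/def2-TZVP, which on the same geometries gives -58.1 kcal/mol for the 1,3-dioxolan-2-yl member and -55.2 kcal/mol for the cyclobutyl member.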